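`O=C[C@@]1(Cl)C[C@@H:9]2[CH:6]=[CH:4][C@H:7]1[C:5](=O)[O:2]2`

Start with what the drawing shows. C7 carries the lactone carbonyl carbon C5 and stands next to the ring carbon that bears chlorine and the aldehyde group. C9 carries the ring oxygen O2 and stands next to a methylene group. Between C9 and C7 runs the double bond C6-C4. What has to be known about this skeleton? The reaction in question is `O=C[C@@]1(Cl)C[C@@H:9]2[CH:6]=[CH:4][C@H:7]1[C:5](=O)[O:2]2>>O=[C:5]=[O:2].O=C[C@@]1(Cl)C[CH:9]=[CH:6][CH:4]=[CH:7]1`. Two bonds break, C7-C5 and C9-O2. C6-C9, C7-C4 and C5-O2 rise to double bonds, and C4-C6 drops to a single bond.

The step drawn here, read from left to right, is a retro-Diels-Alder loss of carbon dioxide from the bicyclic adduct of a 2-pyrone and an alkene.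

What should one expect before any calculation? The forecaster reasoned that the stability of carbon dioxide and the new conjugated diene should drive the reaction. It reasoned that the two lost single bonds should offset part of that gain, and it expected a reaction downhill in electronic energy. For the climb, the forecaster pictured a concerted path with six electrons moving in the transition state. It reasoned that the polar carbon-oxygen bond and the departing carbon dioxide should bring the barrier below that of an all-carbon analogue. The neighbouring carbon with chlorine and the aldehyde group was expected to help by weakening the adjacent bond to the carbonyl carbon.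

Which energy, from which zero, by which method? What follows is electronic energy at ωB97M-V/def2-TZVP on geometries from B3LYP-D3(BJ)/def2-SVP in the gas phase, with each barrier counted from the reactant at its lowest located minimum, wherever nothing else is named.

How high is the climb, then? The calculation finds a barrier of 37.3 kcal/mol in electronic energy above the reactant at its lowest located minimum at ωB97M-V/def2-TZVP//B3LYP-D3(BJ)/def2-SVP in the gas phase. The blind forecast of 30.0 kcal/mol for the barrier in electronic energy above the reactant at its lowest located minimum at ωB97M-V/def2-TZVP//B3LYP-D3(BJ)/def2-SVP in the gas phase came out 7.3 kcal/mol too low.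

Does the count depend on where it starts? A second starting point yields a barrier of 37.3 kcal/mol in electronic energy above the minimum at the reactant end of the path at ωB97M-V/def2-TZVP//B3LYP-D3(BJ)/def2-SVP in the gas phase.

And how much of the number belongs to the method? Keeping the structures of the saddle point and of the minima on both sides as B3LYP-D3(BJ)/def2-SVP gave them, the barrier in electronic energy above the reactant at its lowest located minimum in the gas phase is 30.4 kcal/mol at B3LYP-D3(BJ)/def2-SVP, 39.7 kcal/mol at M06-2X/6-31G(d), 37.6 kcal/mol at ωB97X-D/def2-SVP, 35.5 kcal/mol at ωB97X-D/def2-TZVP and 37.3 kcal/mol at ωB97M-V/def2-TZVP. How large is each shift? Going from B3LYP-D3(BJ)/def2-SVP to M06-2X/6-31G(d)//B3LYP-D3(BJ)/def2-SVP, in electronic energy in the gas phase, raises the barrier, counted from the reactant at its lowest located minimum, by 9.3 kcal/mol. In the same way, going from B3LYP-D3(BJ)/def2-SVP to ωB97X-D/def2-SVP//B3LYP-D3(BJ)/def2-SVP, in electronic energy in the gas phase, raises the barrier, counted from the reactant at its lowest located minimum, by 7.2 kcal/mol. Likewise, going from B3LYP-D3(BJ)/def2-SVP to ωB97X-D/def2-TZVP//B3LYP-D3(BJ)/def2-SVP, in electronic energy in the gas phase, raises the barrier, counted from the reactant at its lowest located minimum, by 5.1 kcal/mol.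

Where does the step lead? The step delivers a reaction energy that comes to -8.3 kcal/mol in electronic energy between the minima at the two ends of the path at ωB97M-V/def2-TZVP//B3LYP-D3(BJ)/def2-SVP in the gas phase. It also shows a reaction energy that comes to -12.4 kcal/mol in electronic energy between the minima at the two ends of the path at B3LYP-D3(BJ)/def2-SVP in the gas phase. Last comes a reaction energy that comes to -4.9 kcal/mol in electronic energy between the separate, relaxed molecules of the two sides at ωB97M-V/def2-TZVP//B3LYP-D3(BJ)/def2-SVP in the gas phase. The blind forecast of -13.0 kcal/mol for the reaction energy in electronic energy between the separate, relaxed molecules of the two sides at ωB97M-V/def2-TZVP//B3LYP-D3(BJ)/def2-SVP in the gas phase came out 8.1 kcal/mol too low.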